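`Fc1ccc([C:3]2=[C:7](Cl)[C:5](=[O:8])[C:4](=[O:10])[O:6]2)cc1>>[O+:10]#[C-:4].Fc1ccc([C:3](=[O:6])[C:7](Cl)=[C:5]=[O:8])cc1`

`Fc1ccccc1[C:3]1=[C:7](Cl)[C:5](=[O:8])[C:4](=[O:10])[O:6]1>>[O+:10]#[C-:4].Fc1ccccc1[C:3](=[O:6])[C:7](Cl)=[C:5]=[O:8]`

One class holds both reactions shown: taken from left to right as drawn, either one is a loss of carbon monoxide from a furan-2,3-dione to an alpha-oxoketene.

The single change between the two structures is the position of one fluorine atom on the aryl group: the 4-fluorophenyl member carries it on the ring carbon opposite the carbon bonded to C3, and the 2-fluorophenyl member carries it on a ring carbon next to that carbon. The left-hand side of each reaction holds one molecule, a five-membered ring of four carbons and one oxygen, with two adjacent carbonyl groups, a chlorine on one ring carbon and the aryl group on the neighbouring ring carbon. The right-hand side holds two molecules, carbon monoxide and the open-chain alpha-oxoketene. The bond changes are alike in both reactions. O6-C4 is lost, and C4-C5 is lost as well. C4 and O10 make up the carbon monoxide, and C4-O10 rises to a triple bond. In the alpha-oxoketene, O6-C3 rises to a double bond, C7-C3 drops to a single bond and C5-C7 rises to a double bond. C3 is a ring carbon on the left-hand side and the ketone carbon on the right-hand side. The aryl group is bonded to C3 on both sides, an atom whose bonds change. The fluorine stands further off, on the aryl ring, in both members and on both sides.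

Only the medium changes; the reaction energies stay electronic and at B3LYP-D3(BJ)/def2-SVP; either member's reaction energy is a difference between the separate, relaxed molecules of the two sides: right-hand side less left-hand side; reactants and products keep their gas-phase structures, and the solvent model is applied to these in a single-point calculation; which member has the lower, that is the more negative, reaction energy is said only for differences above 1.0 kcal/mol. The reaction energies in the gas phase are 29.0 kcal/mol (the 4-fluorophenyl member) and 26.3 kcal/mol (the 2-fluorophenyl member); the two differ by 2.7 kcal/mol, with the 2-fluorophenyl member the lower. In a conductor-like polarizable continuum model of toluene, 30.2 kcal/mol is computed as the reaction energy of the 4-fluorophenyl member, 27.1 kcal/mol as that of the 2-fluorophenyl member: the 2-fluorophenyl member is lower in reaction energy by 3.1 kcal/mol. On paper, the 2-fluorophenyl member's reaction forwards and the 4-fluorophenyl member's backwards add up to an exchange, whose energy is the 2-fluorophenyl member's reaction energy less the 4-fluorophenyl member's. From the gas phase to the conductor-like model of toluene, +1.2 kcal/mol is the shift of the 4-fluorophenyl member's reaction energy and +0.8 kcal/mol that of the 2-fluorophenyl member's; the difference was -2.7 kcal/mol and becomes -3.1 kcal/mol: a change of 0.4 kcal/mol. For this class the count runs over 341 pairs, which draw on 235 reactions: this change of medium shifts a reaction energy by 0.9 kcal/mol and the difference within a pair by 0.2 kcal/mol, median sizes; in eight pairs out of ten the difference changes by at most 0.5 kcal/mol; for the 196 pairs that can be ranked in the gas phase, the ranking in the conductor-like model of toluene is the same in 190, reversed in none and too close to call in 6; this pair is part of that count. In the case of one more pair from this class, no correction is applied: the difference in the gas phase is taken over in the conductor-like model of toluene, and eight times out of ten that misses by 0.5 kcal/mol or less; of the 196 ranked pairs the ranking survives in 190; for a single reaction energy the median shift is 0.9 kcal/mol, two times the difference's 0.2 kcal/mol or more; what is measured is the change of medium, not the error of the continuum model. Carried over unchanged, this pair's difference would be off by 0.4 kcal/mol, within the 0.5 kcal/mol allowed; the 2-fluorophenyl member stays the lower member, in the gas phase and in the conductor-like model of toluene.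

How often such an estimate holds was counted on some computed cases of the class; for further cases it may hold less often.

The gas-phase reaction energies are better taken from ωB97M-V/def2-TZVP, which on the same geometries gives +20.5 kcal/mol for the 4-fluorophenyl member and +18.5 kcal/mol for the 2-fluorophenyl member.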